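The drawing puts an imine beside an enamine: `c1(cccnc1-c1ccc(Cl)cc1)/[CH:10]=[N:3]/c1ccc(F)cc1.O=[C:7]([OH:6])[C@H]1[N:9](CCC1)[C:1]1=[CH:5]COCC1>>c1ccc([C@@H:10]([C@H:5]2COCC/[C:1]2=[N+:9]2\CCC[C@H]2[C:7](=O)[O-:6])[NH:3]c2ccc(cc2)F)c(n1)-c1ccc(cc1)Cl`. On the imine, N3 carries a fluorophenyl ring, and C10 carries one hydrogen and a pyridine ring with a chlorophenyl ring on the neighbouring carbon. The enamine holds a five-membered proline ring and a six-membered ring with one oxygen in it. N9 is the ring nitrogen of proline, and C1 and C5 are ring carbons of the oxygen ring, joined by the double bond. The carboxylic acid group stands on the carbon next to N9, with H6 on O6. Between reactant and product, C10-C5 forms and N3-H6 forms, while H6-O6 breaks. C1-C5 falls to a single bond, N9-C1 becomes a double bond and N3-C10 becomes a single bond. In the product N9 carries a positive charge and O6 a negative one. The change drawn is an addition of a proline enamine to an imine.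

How high is the barrier of this step? Is that one number, or does it shift with the kind of energy and with the zero of the count?

For the numbers, barriers start from the isolated molecules, as gas-phase electronic energy, except where stated. The source of structures and energies is OrbMol v2 (a neural network potential). For this step the saddle point shows a barrier that comes to 2.3 kcal/mol above the separated molecules, in electronic energy. A single initial conformer stands behind the barrier.

Now the kind of energy. The treatment of low modes after Grimme gives each vibration an entropy between that of a harmonic oscillator and that of a free rotor, closer to the rotor the softer the vibration, and it leaves zero-point energy and enthalpy harmonic. Free energy (Grimme's treatment of low modes, 298 K, 1 atm) in place of electronic energy raises the barrier counted from the separated molecules by 17.7 kcal/mol. The step then shows a barrier that comes to 20.0 kcal/mol above the isolated molecules, in free energy.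

The zero is a choice too. What becomes of the number when the two molecules are taken as one bound pair? Taken that way, the saddle point shows a barrier that comes to 17.8 kcal/mol above the two partners' complex, in electronic energy. From the two partners' complex the electronic barrier is 15.5 kcal/mol higher than from the separate molecules. Beside it stands a barrier that comes to 18.8 kcal/mol above the two partners' complex, in free energy.

Last comes the product. This step has a reaction energy that comes to 2.5 kcal/mol from one end of the path to the other (a count that starts at the reactant complex), in electronic energy. The potential stands in for ωB97M-V/def2-TZVPD. To agree with DFT on like steps, the energy of the saddle point was lowered by three tenths of a kcal/mol. Zero-point energy is missing from the electronic energies, and a hydrogen moves in this step.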